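Here is the step, `O=C[C:2](CCC/[CH:3]=[CH:4]/[CH:8]=[CH2:6])=[CH2:5]>>O=C[C@:2]12CCC[C@@H:3]1[CH:4]=[CH:8][CH2:6][CH2:5]2`, and you start with the bonds: C6-C5 and C3-C2 have to be made, and what else has to change? As drawn, from left to right, this step is an intramolecular Diels-Alder reaction.

What is the starting molecule? It is one open chain with no ring anywhere. C2 carries three things: a formyl group, a double bond to C5, and a chain of three methylene groups. C2 has no hydrogen of its own, and C5 is a methylene end. That double bond is the two-carbon partner in this step. Where does the chain of three methylene groups lead? It ends at C3, and C3 opens the diene. The diene has four carbons, C3, C4, C8 and C6, with double bonds C4-C3 and C6-C8 joined by the single bond C8-C4. C3 bears one hydrogen and the chain, C4 and C8 bear one hydrogen each, and C6 is a second methylene end.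

Now, which bonds are lost? As drawn, no bond breaks outright. C5-C2 drops to a single bond. C6-C8 drops to a single bond, and so does C4-C3. C8-C4 rises to a double bond, and it is the one double bond left between the carbons of the old diene. The formyl group stands the same on both sides of the arrow.

What is new in the product? It has two rings, a six-membered ring and a five-membered ring, and they share one bond. That shared bond is C3-C2. The chain of three methylene groups closes one ring, and C6-C5 closes the other. C2 and C3 are both drawn as stereocentres, with the formyl group on C2 and a single hydrogen on C3.

In this class one molecule passes through the saddle point; level, geometries and harmonic frequencies: B3LYP-D3(BJ)/def2-SVP, gas phase; both barriers count from the reactant at its lowest located minimum. Zero-point energy is what a molecule's vibrations keep at absolute zero; a barrier takes in its change from starting point to saddle point. In electronic energy 20.7 kcal/mol, with zero-point energy 21.7 kcal/mol: this reaction's correction comes to +1.0 kcal/mol. 338 reactions of the class are counted: their median correction is +0.8 kcal/mol, and four of five run from +0.4 kcal/mol to +1.1 kcal/mol. For a further reaction of the class: its electronic barrier plus 0.8 kcal/mol, margin 0.4 kcal/mol: enough in at least four of five counted reactions. Here: 20.7 kcal/mol plus 0.8 kcal/mol makes 21.5 kcal/mol, against 21.7 kcal/mol computed: 0.2 kcal/mol apart, inside the margin.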